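The bonds to make in `CC(C)O[C:8](=[O:7])[CH:1]=[C:5]=[O:3].[CH:9]#[CH:4]>>CC(C)O[c:8]1[o:7][cH:9][cH:4][c:5](=[O:3])[cH:1]1` are O7-C9 and C5-C4, and every other change is a change of bond order. As drawn, from left to right, this step is a [4+2] cycloaddition of an alpha-oxoketene with an alkyne to a 4H-pyran-4-one.

One molecule, `CC(C)O[C:8](=[O:7])[CH:1]=[C:5]=[O:3]`, is an isopropyl ester. C8 carries the isopropoxy oxygen and the carbonyl oxygen O7, and its third neighbour is C1. C1 bears a single hydrogen and is double-bonded to C5, and C5 is double-bonded in turn to O3. That run of C1, C5 and O3 is the ketene end of the molecule. The other molecule, `[CH:9]#[CH:4]`, is the bare alkyne: C9 and C4 are joined by a triple bond, and each carries one hydrogen.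

Read along the heavy atoms, O7, C8, C1 and C5 make a chain of four atoms with O7 and C5 as its ends. The two alkyne carbons span those ends: O7 takes C9 in the new O7-C9 bond, and C5 takes C4 in the new C5-C4 bond. Inside the chain, O7-C8 drops to a single bond, C8-C1 rises to a double bond, and C1-C5 drops to a single bond. C9-C4 drops from a triple to a double bond.

New in `CC(C)O[c:8]1[cH:1][c:5](=[O:3])[cH:4][cH:9][o:7]1` is a six-membered ring of O7, C8, C1, C5, C4 and C9, with O7 as its one ring oxygen. On that ring C8 bears the isopropoxy group, C5 bears O3 as a carbonyl oxygen outside the ring, and C1, C4 and C9 each bear one hydrogen.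

Barriers from the separated molecules, in electronic energy, in the gas phase, on geometries optimised at B3LYP-D3(BJ)/def2-SVP. This step's barrier is 21.7 kcal/mol at B3LYP/def2-SVP and 17.4 kcal/mol at B3LYP-D3(BJ)/def2-SVP: it moves by -4.3 kcal/mol. The class's own record, 127 steps computed alike: a median move of -6.0 kcal/mol, eight of ten from -6.9 kcal/mol to -5.2 kcal/mol: this step lies over the upper end of that span. In eight of ten or more of these steps the class's median, added to the barrier at B3LYP/def2-SVP, gave the barrier at B3LYP-D3(BJ)/def2-SVP to within 0.9 kcal/mol: on a next step of the class computed alike allow for that much. This step's own sum, 15.7 kcal/mol, misses its barrier at B3LYP-D3(BJ)/def2-SVP by 1.7 kcal/mol: more than the allowance; without the median added the miss is 4.3 kcal/mol; this step is one of the 127 steps counted. B3LYP-D3(BJ)/def2-SVP puts this step's barrier too low: on the same geometries ωB97M-V/def2-TZVP gives 25.5 kcal/mol.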